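`C=[CH:1][O:6][CH:9]=O`

Bonds to track for later: C1-H9, C9-H9, C1-O6 and C9-O6, all in `C=[CH:1][O:6][CH:9]=O>>O=[C:9]=[O:6].C=[CH2:1]`. The steps of one class all share one pattern of changing bonds between the same elements; in this step a carbon-hydrogen bond forms, a carbon-hydrogen bond breaks, a carbon-oxygen bond breaks and a carbon-oxygen single bond becomes a double bond; the members are steps that start from one molecule, taken from two public data sets and computed anew. For the class it counts which bonds change and which of them share an atom, nothing else in the molecule; no member has more than 9 non-hydrogen atoms.

The reactant is vinyl formate, the formic acid ester of a vinyl group, and the whole step starts from this one molecule. Going through the reacting atoms as drawn: C1 is the vinyl carbon, and besides O6 it bears one hydrogen and a double bond to the unlabelled methylene carbon. O6 is the ester oxygen bridging C1 and C9 through two single bonds. C9 is the formyl carbon, bearing O6, H9 and a doubly bonded unlabelled oxygen. Two bonds break, C9-H9 and C1-O6. One bond forms, C1-H9, so H9 changes its carbon. C9-O6 rises to a double bond. At the saddle point, C1, O6, C9 and H9 make up the ring of the reacting atoms. What comes out is two separate molecules: carbon dioxide, where C9 now bears two carbon-oxygen double bonds, and ethene, where C1 bears the former H9 in the place of O6.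

One level throughout, B3LYP-D3(BJ)/def2-SVP, gas phase, geometries and harmonic frequencies included; in this class one molecule passes through the saddle point; each barrier is taken from the minimum at the reactant end of the path. No vibration is ever at rest; what all of them keep at absolute zero is the zero-point energy, and its change enters the barrier. This step's barrier is 75.0 kcal/mol in electronic energy and 70.9 kcal/mol with zero-point energy: a correction of -4.1 kcal/mol. Over 63 counted steps of the class: a median correction of -4.3 kcal/mol, -5.5 kcal/mol to -3.4 kcal/mol for four in five; this step's correction lies inside that range. With only the electronic barrier of a further step in hand: take off 4.3 kcal/mol, keep 1.2 kcal/mol as margin; at least four of five counted steps lay inside. Checked on this step itself: 70.7 kcal/mol from the rule, 70.9 kcal/mol from the calculation, a distance of 0.2 kcal/mol, inside the margin.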